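Student: Everyone quotes "the barrier" of a step, yet I keep meeting several numbers for one saddle point; what does the word mean?

Tutor: Take one step and read it as drawn: `[CH:5]#[N+:4][CH2-:7].Fc1c(F)c(F)c(C[C:9]#[CH:3])c(F)c1F>>Fc1c(F)c(F)c(C[C:9]2=[CH:3][CH:5]=[N:4][CH2:7]2)c(F)c1F`. In the first molecule, C5 carries one hydrogen and is triply bonded to the positively charged N4, and N4 is joined to C7, a methylene end with the negative charge. In the second molecule, C3 is the terminal alkyne carbon with its hydrogen, and C9 carries a methylene group that links it to a benzene ring with five fluorines. The new bonds are C5-C3 and C7-C9. The product holds a five-membered ring.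

As drawn, from left to right, this step is a 1,3-dipolar cycloaddition of a nitrile ylide to an alkyne.

How high is the saddle point between these molecules? Which kind of energy does that height refer to, and which level of theory? Unless the sentence names something else, read every energy as electronic energy at ωB97M-V/def2-TZVP on geometries from B3LYP-D3(BJ)/def2-SVP in the gas phase and every barrier as measured from the separated molecules. In that convention the calculation finds a barrier of 8.6 kcal/mol in electronic energy above the separated molecules at ωB97M-V/def2-TZVP//B3LYP-D3(BJ)/def2-SVP in the gas phase.

Now walk up from the bare electronic energy, one kind of energy at a time. The first rung is a barrier of 9.6 kcal/mol in electronic energy with zero-point energy above the separated molecules at ωB97M-V/def2-TZVP//B3LYP-D3(BJ)/def2-SVP in the gas phase. The second rung is a barrier of 9.2 kcal/mol in enthalpy above the separated molecules at ωB97M-V/def2-TZVP//B3LYP-D3(BJ)/def2-SVP in the gas phase. The barrier, counted from the separated molecules, moves by 0.6 kcal/mol when enthalpy takes the place of electronic energy at B3LYP-D3(BJ)/def2-SVP in the gas phase: the two values count as about the same. The third rung is a barrier of 20.8 kcal/mol in free energy (harmonic, 1 atm) above the separated molecules at ωB97M-V/def2-TZVP//B3LYP-D3(BJ)/def2-SVP in the gas phase. The barrier, counted from the separated molecules, rises by 12.2 kcal/mol when free energy (harmonic, 1 atm) takes the place of electronic energy at B3LYP-D3(BJ)/def2-SVP in the gas phase.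

The treatment of low modes after Grimme places each vibration's entropy between that of a harmonic oscillator and that of a free rotor, the softer the vibration the closer to the rotor, while zero-point energy and enthalpy stay harmonic. That treatment gives a barrier of 21.6 kcal/mol in free energy (low modes after Grimme, 1 atm) above the separated molecules at ωB97M-V/def2-TZVP//B3LYP-D3(BJ)/def2-SVP in the gas phase. The standard state is the last choice on this ladder. Changing it gives a barrier of 18.9 kcal/mol in free energy (harmonic, 1 M) above the separated molecules at ωB97M-V/def2-TZVP//B3LYP-D3(BJ)/def2-SVP in the gas phase. With the Grimme treatment in place, the same change gives a barrier of 19.8 kcal/mol in free energy (low modes after Grimme, 1 M) above the separated molecules at ωB97M-V/def2-TZVP//B3LYP-D3(BJ)/def2-SVP in the gas phase.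

Next, hold the structures fixed and turn to the level of theory. One set of structures, the saddle point and the minima on both sides as optimised at B3LYP-D3(BJ)/def2-SVP, gives a barrier in electronic energy above the separated molecules in the gas phase of 6.2 kcal/mol at B3LYP-D3(BJ)/def2-SVP, 10.0 kcal/mol at B3LYP/6-31G(d), 6.2 kcal/mol at PBE0-D3(BJ)/def2-TZVP and 8.6 kcal/mol at ωB97M-V/def2-TZVP. How far does each of two of these levels stand from the level of the geometries? Going from B3LYP-D3(BJ)/def2-SVP to B3LYP/6-31G(d)//B3LYP-D3(BJ)/def2-SVP, in electronic energy in the gas phase, raises the barrier, counted from the separated molecules, by 3.8 kcal/mol. Going from B3LYP-D3(BJ)/def2-SVP to PBE0-D3(BJ)/def2-TZVP//B3LYP-D3(BJ)/def2-SVP, in electronic energy in the gas phase, moves the barrier, counted from the separated molecules, by 0.0 kcal/mol: the two values count as about the same.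

Where does the step lead? The path ends with a reaction energy of -89.9 kcal/mol in electronic energy between the minima at the two ends of the path at B3LYP-D3(BJ)/def2-SVP in the gas phase. The step also has a reaction energy of -93.5 kcal/mol in electronic energy between the minima at the two ends of the path at ωB97M-V/def2-TZVP//B3LYP-D3(BJ)/def2-SVP in the gas phase.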